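How high is the barrier of this one step? I write the step down before anything else: `O1C(=O)c2c(Oc3c(OC[CH:4]=[CH2:5])[c:6]c(cc3C1)OC)cc(C)cc2O>>[C@@H:4]1(COc2[c:6]1c(cc1COC(=O)c3c(O)cc(C)cc3Oc21)OC)[CH2:5]`. In kind, the step is a closure of a five-membered ring by an aryl radical at an allyl group.

I read the drawing atom by atom. C6 is a ring carbon with an open valence and carries no hydrogen. One neighbour of C6 bears the methoxy group. The other neighbour bears the ether oxygen of the allyl group. From that oxygen a methylene group leads to C4, and C4 is double-bonded to the terminal carbon C5.

Now the bonds. C4-C6 forms. No bond breaks as drawn. C5-C4 turns into a single bond. In the product C5 is a methylene carbon that carries the open valence, and it hangs on C4 of the new ring.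

So I have two questions on geometry. How far apart are C4 and C6 at the transition state? How much has the double bond stretched there? I begin with the double bond, with C5-C4 measuring 1.32 Å at the path's start. Next I look at C4-C6 measuring 2.35 Å in the transition state, beside a C5-C4 distance of 1.34 Å at the saddle. For the finished bonds I note a C4-C6 separation of 1.52 Å in the path's last minimum, with a C5-C4 length of 1.48 Å in the path's last minimum.

I turn to the energies. Here the measure is gas-phase free energy (low modes after Grimme, at 298 K and 1 atm), from the path's first minimum. The source of the energies and geometries is OrbMol v2, which is a neural network potential. I can now put a height on this ring closure, and it has a barrier of 2.1 kcal/mol. Where does the step finish? I find a reaction energy that comes to -34.6 kcal/mol from start to end of the path. The path was traced from one initial conformer. The potential approximates ωB97M-V in def2-TZVPD.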